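The reactant `N[CH:2](C[C:9](O)=[O:3])[OH:8]` carries two functional ends joined by one methylene group. C2 bears an amino group, the hydrogen H2 and the hydroxyl oxygen O8, which in turn holds H8. C9 is the carbon of a carboxylic acid group, doubly bonded to O3 and singly bonded to a further hydroxyl group. In the product `N[C:2](C[CH:9](O)[OH:3])=[O:8]` the roles are exchanged: C2 is now a carbonyl carbon next to the amino group, and C9 carries the former H2 and two hydroxyl groups, one of them built from O3 and H8.

Reading the two structures against each other gives the list of changes. Two bonds break, C2-H2 and O8-H8. Two bonds form, C9-H2 and O3-H8. C2-O8 rises to a double bond, and C9-O3 drops to a single bond. Two hydrogens therefore travel from one end of the molecule to the other, one from carbon to carbon and one from oxygen to oxygen. At the transition state the reacting atoms form a ring of six atoms.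

Three questions are open. Do the two hydrogens move at the same time or one after the other? Where on the path does the transition state lie? How high is the barrier?

Two conventions are needed for what comes next: by bond order is meant the Wiberg bond order in the IAO basis, and the level is B3LYP-D3(BJ)/def2-SVP in the gas phase and the energies are given in electronic energy, unless something else is named; a barrier is counted from the minimum at the reactant end of the path.

The place to look on the reactant side of the path is the pair of hydrogens, each between its old and its new partner: at 27% of the stretch of the path in which the bonds change the electronic energy at B3LYP-D3(BJ)/def2-SVP in the gas phase is 41.5 kcal/mol above the minimum at the reactant end of the path, with C9-H2 at 1.81 Å (bond order 0.13), O3-H8 at 1.58 Å (0.15), C2-H2 at 1.41 Å (0.66), O8-H8 at 1.00 Å (0.71).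

Where is the top of the path? In the calculation, the transition state comes at 49% of the stretch of the path in which the bonds change, and judged by how far the bond changes have come, the transition state is central. The height of the saddle point comes out as a barrier in electronic energy above the minimum at the reactant end of the path at B3LYP-D3(BJ)/def2-SVP in the gas phase that comes to 53.1 kcal/mol. A single-point energy on the same geometry yields a barrier in electronic energy above the minimum at the reactant end of the path at ωB97M-V/def2-TZVP//B3LYP-D3(BJ)/def2-SVP in the gas phase that comes to 59.1 kcal/mol.

Beyond the saddle point the same four distances are worth reading again, with attention to H8 between its two oxygens: at 75% of the stretch of the path in which the bonds change the electronic energy at B3LYP-D3(BJ)/def2-SVP in the gas phase is 33.5 kcal/mol above the minimum at the reactant end of the path, with C9-H2 at 1.20 Å (bond order 0.81), O3-H8 at 1.20 Å (0.52), C2-H2 at 1.98 Å (0.04), O8-H8 at 1.29 Å (0.34).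

The question of sequence remains, and it concerns the carbon-bound hydrogen against the oxygen-bound one. For the two bonds that break, along the path C2-H2 changes before O8-H8. For the two bonds that form, along the path O3-H8 lags behind C9-H2. What of the two bonds to H8 themselves? The computed bond orders show that along the path O8-H8 and O3-H8 change together. Is there any resting point between the two transfers? As a whole, along the path the bonds change in one stage.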